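Both reactions use the same imine, `C/N=C/CCC#N`, and both bring to it the same three-atom unit: a carbon, a nitrogen and a sulfur in a row. The bond-making is also the same in both. For the cyanomethyl member the drawn reaction is `N#CC[C:1]#[N+:2][S-:8].C/[N:4]=[CH:7]/CCC#N>>C[N:4]1[C:1](CC#N)=[N:2][S:8][C@@H:7]1CCC#N`. N4 of the imine forms a new bond to C1, S8 forms a new bond to C7, C1-N2 drops from a triple to a double bond, and N4-C7 drops to a single bond. The product, `CN1C(CC#N)=NS[C@@H]1CCC#N`, carries a five-membered ring holding one sulfur and two nitrogens.

One thing changes: the cyanomethyl group of `N#CC[C:1]#[N+:2][S-:8]` gives way to the trifluoromethyl group of `FC(F)(F)[C:1]#[N+:2][S-:8]`. The group stands on C1. That places it directly on an atom that gains a bond. S8, at the other end of the unit, stands two bonds away from C1, through N2.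

Three questions need answers. How high is the barrier in each member? What happens at C1-N4, the bond at the carbon carrying the group? And what happens at S8-C7, at the other end of the unit?

Start with the barrier. Unless the sentence names something else, read every energy as electronic energy at ωB97M-V/def2-TZVP on geometries from B3LYP-D3(BJ)/def2-SVP in the gas phase and every barrier as measured from the separated molecules. Now the swap itself: from the cyanomethyl member to the trifluoromethyl member the barrier in electronic energy above the separated molecules at ωB97M-V/def2-TZVP//B3LYP-D3(BJ)/def2-SVP in the gas phase goes up by 1.7 kcal/mol, from -2.3 kcal/mol to -0.6 kcal/mol.

On to the transition states, and to how the bonds stand there. The charges are IAO charges and the bond orders are of Wiberg's kind, in the IAO basis, at B3LYP-D3(BJ)/def2-SVP. Take C1-N4 to begin with, the bond at the carbon that carries the group. The share of its change in bond order that C1-N4 has made at the transition state of the cyanomethyl member, 28%, and that at the transition state of the trifluoromethyl member, 26%, are about the same. Then comes S8-C7, at the other end of the unit. The share of its change in bond order that S8-C7 has made at the transition state of the cyanomethyl member, 18%, is larger than that at the transition state of the trifluoromethyl member, 11%. Looking at one member alone, at the transition state of the trifluoromethyl member, S8-C7 is less advanced than C1-N4. As for the place on the path, the transition state is early in both members.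

Next, the two atoms that meet in the new bond from N4 to C1. On the carbon that carries the group, the charge on C1 at the transition state of the cyanomethyl member, 0.16 e, is more positive than that at the transition state of the trifluoromethyl member, 0.06 e. On the imine nitrogen, the charge on N4 at the transition state of the trifluoromethyl member, -0.20 e, is more positive than that at the transition state of the cyanomethyl member, -0.23 e.

Where does the step end? The reaction energy in electronic energy between the separate, relaxed molecules of the two sides at ωB97M-V/def2-TZVP//B3LYP-D3(BJ)/def2-SVP in the gas phase for the trifluoromethyl member, -56.2 kcal/mol, is lower than that for the cyanomethyl member, -53.9 kcal/mol.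

One last pair of barriers closes the comparison: the barrier in electronic energy above the separated molecules at B3LYP-D3(BJ)/def2-SVP in the gas phase for the trifluoromethyl member, -5.1 kcal/mol, is higher than that for the cyanomethyl member, -6.8 kcal/mol.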